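I start with what is drawn. The dipole is `[O-:4][N+:2]#[C:9]Cl`: a chlorine sits on C9, N2 carries the positive charge, O4 the negative one. The ring partner is `O=C1[CH:6]=[CH:8]C(=O)C(Br)=C1`. C8 and C6 each carry one hydrogen, and each is bonded to a carbonyl carbon. The bromine stands on the other double bond of the ring.

Now the bonds. C9-C8 forms. O4-C6 forms. C9-N2 drops to a double bond and C8-C6 drops to a single bond. The reacting atoms make a ring of five, and the product is `O=C1C(Br)=CC(=O)[C@@H]2ON=C(Cl)[C@H]12`.

Next, what the structures suggest. The forecaster reasoned that two flanking carbonyl groups leave the unsubstituted double bond poor in electrons, with a low empty orbital. It thought the filled dipole orbital, weighted on oxygen, would push into that orbital. The forecaster expected a climb below that of a plain alkene, since the dipole is small. It expected some cost to remain, because two pi systems would have to distort. For the energy of the step, the forecaster reasoned that two pi bonds would be traded for two sigma bonds. It expected the lost cross-conjugation and the new fused ring to take back part of that release.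

I need a convention for the energies: barriers are counted from the separated molecules; unless something else is named they are given in electronic energy, in the gas phase, at ωB97M-V/def2-TZVP//B3LYP-D3(BJ)/def2-SVP. For the saddle point the calculation finds a 5.9 kcal/mol barrier in electronic energy above the separated molecules at ωB97M-V/def2-TZVP//B3LYP-D3(BJ)/def2-SVP in the gas phase. On the height of the climb, the blind forecast of 11.0 kcal/mol for the barrier in electronic energy above the separated molecules at ωB97M-V/def2-TZVP//B3LYP-D3(BJ)/def2-SVP in the gas phase came out 5.1 kcal/mol too high. The blind forecast of -38.0 kcal/mol for the reaction energy in electronic energy between the separate, relaxed molecules of the two sides at ωB97M-V/def2-TZVP//B3LYP-D3(BJ)/def2-SVP in the gas phase came out 12.0 kcal/mol too high.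

Now I change the kind of energy, one step at a time. With vibrations at rest included, going from electronic energy to electronic energy with zero-point energy at B3LYP-D3(BJ)/def2-SVP in the gas phase moves the barrier, counted from the separated molecules, by 0.7 kcal/mol, which counts as about the same. For the thermal step, going from electronic energy to enthalpy at B3LYP-D3(BJ)/def2-SVP in the gas phase moves the barrier, counted from the separated molecules, by 0.2 kcal/mol, which counts as about the same. The next kind is another matter: going from electronic energy to free energy (harmonic, 1 atm) at B3LYP-D3(BJ)/def2-SVP in the gas phase raises the barrier, counted from the separated molecules, by 14.4 kcal/mol. I get a 20.3 kcal/mol barrier in free energy (harmonic, 1 atm) above the separated molecules at ωB97M-V/def2-TZVP//B3LYP-D3(BJ)/def2-SVP in the gas phase. With the low modes handled separately the same saddle point has a 19.8 kcal/mol barrier in free energy (low modes after Grimme, 1 atm) above the separated molecules at ωB97M-V/def2-TZVP//B3LYP-D3(BJ)/def2-SVP in the gas phase. The standard state of a free energy for dissolved species is a fixed concentration of one mole per litre for each species, in place of a fixed gas pressure. Quoted that way, the computed figure is an 18.4 kcal/mol barrier in free energy (harmonic, 1 M) above the separated molecules at ωB97M-V/def2-TZVP//B3LYP-D3(BJ)/def2-SVP in the gas phase.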